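`O=[C:4]1[CH2:9][C:1](Cl)=[C:8](c2ccccc2)[CH2:6][O:5]1`

The question is what exchanging the chloro group on C1 for a trifluoromethyl group does to the loss of carbon dioxide from this lactone and to its transition state. Both reactants are six-membered unsaturated lactones, the chloro member `O=[C:4]1[CH2:9][C:1](Cl)=[C:8](c2ccccc2)[CH2:6][O:5]1` and the trifluoromethyl member `O=[C:4]1[CH2:9][C:1](C(F)(F)F)=[C:8](c2ccccc2)[CH2:6][O:5]1`. As drawn, C1 carries the group that varies, C8 next to it carries a phenyl group, and C1 and C8 are joined by the ring double bond. For the chloro member the step is `O=[C:4]1[CH2:9][C:1](Cl)=[C:8](c2ccccc2)[CH2:6][O:5]1>>O=[C:4]=[O:5].Cl[C:1](=[CH2:9])[C:8](c1ccccc1)=[CH2:6]`, and the same atoms react in the other member. C9-C4 and C6-O5 break, and C4 and O5 leave as carbon dioxide. C9-C1, C8-C6 and C4-O5 rise to double bonds, and C1-C8 drops to a single bond. The varied group stands directly on a reacting atom, one of the four carbons of the diene.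

The forecaster pictured an allyl-like fragment across C6, C8 and C1 that would hold some positive character at the transition state. It reasoned that a chloro group on C1 would feed lone-pair density into this fragment and ease the loosening of the ring. It expected a trifluoromethyl group to withdraw density from C1 and from the fragment. The forecaster concluded that this electronic effect would decide the matter; it expected the chloro member to have the lower barrier and guessed a size for the gap.

Energies are given in electronic energy at ωB97M-V/def2-TZVP//B3LYP-D3(BJ)/def2-SVP in the gas phase, unless something else is named, and a barrier is counted from the reactant at its lowest located minimum. The blind forecast that the chloro member would have the lower barrier holds: the barrier in electronic energy above the reactant at its lowest located minimum at ωB97M-V/def2-TZVP//B3LYP-D3(BJ)/def2-SVP in the gas phase for the chloro member, 45.6 kcal/mol, is lower than that for the trifluoromethyl member, 49.7 kcal/mol. From one member to the other, the barrier in electronic energy above the reactant at its lowest located minimum at ωB97M-V/def2-TZVP//B3LYP-D3(BJ)/def2-SVP in the gas phase of the chloro member lies 4.1 kcal/mol below that of the trifluoromethyl member. Concerning the size of that gap, the blind forecast of 2.0 kcal/mol for the gap by which the chloro member would lie below the other, both barriers taken in electronic energy above the reactant at its lowest located minimum at ωB97M-V/def2-TZVP//B3LYP-D3(BJ)/def2-SVP in the gas phase, came out 2.1 kcal/mol too small.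

Now the transition states. Bond orders are Wiberg bond orders in the IAO basis and charges are IAO charges, at B3LYP-D3(BJ)/def2-SVP. C1 is bonded to C9, and C9 holds the carbon-carbon bond that breaks. The calculation finds that C9-C4 at the transition state of the chloro member, 1.77 Å, is shorter than that bond at the transition state of the trifluoromethyl member, 1.81 Å. C8 lies between C1 and C6, and C6 holds the carbon-oxygen bond that breaks. C6-O5 at the transition state of the chloro member, 2.20 Å, is longer than that bond at the transition state of the trifluoromethyl member, 2.14 Å. Inside each member, at the transition state of the chloro member, C6-O5 is further along than C9-C4, and at the transition state of the trifluoromethyl member, C9-C4 is less advanced than C6-O5. On the path as a whole, the transition state is central in both members. The oxygen O5 comes next: the charge on O5 at the transition state of the chloro member, -0.44 e, is more negative than that at the transition state of the trifluoromethyl member, -0.41 e. Among the ring carbons, the two members are about the same in the charge on C9, the charge on C6 and the charge on C4, all at the transition state. Where the step ends, the reaction energy in electronic energy between the separate, relaxed molecules of the two sides at ωB97M-V/def2-TZVP//B3LYP-D3(BJ)/def2-SVP in the gas phase for the trifluoromethyl member, 1.4 kcal/mol, and that for the chloro member, 2.2 kcal/mol, are about the same.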